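Look at the groups on the reacting atoms in `C/[N:1]=[CH:3]/[C:5](C(F)F)=[CH:6]\[O:2][SiH:7](C)C>>C[N:1](/[CH:3]=[C:5](/C(F)F)[CH:6]=[O:2])[SiH:7](C)C`. O2 carries a silyl group: Si7, which bears one hydrogen and two methyl groups. On its other side O2 is bonded to C6, a carbon with one hydrogen. At the opposite end of the chain, N1 carries a methyl group and is double-bonded to C3, which also bears one hydrogen. Between C3 and C6 stands C5, and C5 carries a difluoromethyl group.

The step drawn here, read from left to right, is a 1,5-shift of a silyl group from oxygen to nitrogen.

Which bonds change, then? O2-Si7 breaks and N1-Si7 forms. What happens along the chain between them? N1-C3 drops to a single bond, C3-C5 rises to a double bond, C5-C6 drops to a single bond, and C6-O2 rises to a double bond. What does each end bear in the product? N1 holds its methyl group, Si7 and C3, each by a single bond, and C6 with O2 is now an aldehyde group.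

One level throughout, B3LYP-D3(BJ)/def2-SVP, gas phase, geometries and harmonic frequencies included; in this class one molecule passes through the saddle point; each barrier is taken from the reactant at its lowest located minimum.

No vibration is ever at rest; what all of them keep at absolute zero is the zero-point energy, and its change enters the barrier.

In electronic energy the barrier is 3.9 kcal/mol, with zero-point energy 4.4 kcal/mol: this step's correction comes to +0.5 kcal/mol.

In the 65 steps counted for this class the median correction is +0.5 kcal/mol, four in five from +0.3 kcal/mol to +0.8 kcal/mol; this step's correction lies inside that range.

For a further step of the class: its electronic barrier plus 0.5 kcal/mol, margin 0.3 kcal/mol: enough in at least four of five counted steps.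

On this step the rule predicts 4.4 kcal/mol, the calculation finds 4.4 kcal/mol, 0.0 kcal/mol away, inside the margin.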